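Notes to self, working from the drawing. In `Br[c:2]1nc[cH:9][n:1][n:4]1.CCC(=O)C(C)(C)[C:3]#[CH:5]>>CCC(=O)C(C)(C)[c:3]1[cH:9]cn[c:2](Br)[cH:5]1.[N:1]#[N:4]`, C2 carries bromine and has N4 and a further ring nitrogen as neighbours, while C9 carries hydrogen and has N1 and an unlabelled ring carbon as neighbours. On the alkyne side, C5 is the terminal carbon with its hydrogen, and C3 carries a quaternary carbon with two methyl groups and the carbonyl carbon of an ethyl ketone.

The step drawn here, read from left to right, is a Diels-Alder reaction of a triazine or pyridazine with an alkyne in which dinitrogen leaves in the same kinetic step. From the saddle point the path followed at this level leads down to the aromatic ring and dinitrogen and passes the bicyclic adduct's geometry without stopping at a minimum.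

So the two molecules: `Br[c:2]1nc[cH:9][n:1][n:4]1` is a bromotriazine, a six-membered ring with three nitrogens, of which N1 and N4 are adjacent. `[CH:5]#[C:3]C(C)(C)C(=O)CC` is a terminal alkyne with a triple bond between C3 and C5, and its ketone carbonyl stands one carbon away from C3. Each alkyne carbon bonds to a ring carbon: the new bond C2-C5 joins the hydrogen-bearing end to the bromine-bearing carbon, and the new bond C9-C3 joins the substituted end to C9. C2-N4 breaks and N1-C9 breaks, and N1 and N4 leave as `N#N`. New in `CCC(=O)C(C)(C)[c:3]1[cH:9]cn[c:2](Br)[cH:5]1` is a six-membered ring with one nitrogen, made up of C2, C5, C3, C9 and the two unlabelled ring atoms. In it C2 bears bromine, C5 and C9 each bear hydrogen, and C3 bears the quaternary carbon.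

Counted from the separated molecules: electronic energies, gas phase, geometries from B3LYP-D3(BJ)/def2-SVP throughout. This step's barrier reads 17.3 kcal/mol at B3LYP-D3(BJ)/def2-SVP and 21.3 kcal/mol at B3LYP-D3(BJ)/def2-TZVP, a move by +4.0 kcal/mol. Of its class 296 steps are computed alike: for them that move has a median of +3.5 kcal/mol, and eight of ten lie between +2.7 kcal/mol and +5.0 kcal/mol: this step lies inside that span. The barrier at B3LYP-D3(BJ)/def2-TZVP of a next step computed alike is estimated by its barrier at B3LYP-D3(BJ)/def2-SVP with the class's median added, give or take 1.5 kcal/mol: eight of ten or more of the counted steps lay inside. This step's own two misses: 4.0 kcal/mol with nothing added, 0.5 kcal/mol with the median added (20.8 kcal/mol against 21.3 kcal/mol); the second is within the allowance. The 296 steps counted do not include this step.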